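What actually changes between the two sides of this step: `C/[C:1]([N:2]=[N+:4]=[N-:6])=[N:5]\c1ccccc1Cl>>C[c:1]1[n:2][n:4][n:6][n:5]1-c1ccccc1Cl`?

Start with what sits on the reacting atoms. C1 carries a methyl group and is joined by a double bond to N5, and N5 carries a benzene ring with a chlorine on the ring carbon next to the point of attachment. The reactant, `C/[C:1]([N:2]=[N+:4]=[N-:6])=[N:5]\c1ccccc1Cl`, is an open chain: its azide group, the row N2, N4, N6, hangs from C1 through N2, with a formal positive charge on N4 and a formal negative charge on N6. The product, `Cc1nnnn1-c1ccccc1Cl`, is a tetrazole, a five-membered ring of one carbon and four nitrogens, drawn with no formal charge.

As drawn, from left to right, this step is an azide-tetrazole ring closure.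

Look at N6, the free end of the azide. N5-N6 forms; it is the one new bond of the step, and it joins that free end to the nitrogen bearing the chlorophenyl ring. The ring closes through C1, N2, N4, N6 and N5. No link between two atoms is lost. With the ring written in localised bonds, N5-C1 and N2-N4 drop to single bonds and C1-N2 gains double-bond character. N5 has two neighbours in the reactant and three in the product; N6 has one and two.

Both reaction energies are differences between the reactant and the product, each at its lowest located minimum, product side less reactant side; throughout this class one molecule becomes another; geometries, harmonic frequencies and energies are all computed at B3LYP-D3(BJ)/def2-SVP in the gas phase; each species counts as an ideal gas at 1 atm, 298.15 K.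

In electronic energy the reaction energy is -9.9 kcal/mol, in free energy -7.5 kcal/mol: this step's correction comes to +2.4 kcal/mol.

+1.6 kcal/mol is the entropy term by itself: with the count of molecules unchanged, translation carries over and rotation nearly so; the remaining +0.8 kcal/mol of the correction comes from zero-point energy and thermal enthalpy.

Leaving the class aside and counting all 14,077 computed steps in which one molecule becomes another, none larger than 26 non-hydrogen atoms, the middle one of the corrections is 0.0 kcal/mol; four in five stay between -1.7 kcal/mol and +2.8 kcal/mol; so a step of no known class is estimated by its electronic reaction energy unchanged, with 2.8 kcal/mol as the margin.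

Among 401 counted steps of this class the median correction is +2.2 kcal/mol; +1.9 kcal/mol to +2.7 kcal/mol holds four in five; this step lies inside that range.

Knowing the class sharpens the estimate: add 2.2 kcal/mol to the electronic reaction energy of a further step to reach the one in free energy, margin 0.5 kcal/mol (how far that range reaches from its median); neither margin says how accurate a reaction energy is at this level: each measures the spread of the correction.

On this step the coarser rule adds nothing: -9.9 kcal/mol against -7.5 kcal/mol computed, 2.4 kcal/mol apart, inside the coarser rule's margin of 2.8 kcal/mol.

The class's rule, worked likewise: -9.9 kcal/mol plus 2.2 kcal/mol gives -7.7 kcal/mol, 0.2 kcal/mol from the computed -7.5 kcal/mol, inside the class's margin of 0.5 kcal/mol; on this step the class's rule is the closer of the two.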